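`[O:9]=[CH2:4].[H]/N=C\[CH:1]([NH2:2])[CH2:7]N`

C4 of formaldehyde, `[O:9]=[CH2:4]`, is a carbonyl carbon with two hydrogens and a double bond to O9. C1 of `[H]/N=C\[CH:1]([NH2:2])[CH2:7]N` carries one hydrogen, an imine carbon, the amino nitrogen N2 and the methylene carbon C7, and C7 bears an amino group of its own. The products as drawn are `[H]/N=C\[CH:1]=[N:2]\[H]` and `N[CH2:7][CH2:4][OH:9]`. What changes in this step is this: a carbon-carbon bond forms, a hydrogen-oxygen bond forms, a carbon-carbon bond breaks, a hydrogen-nitrogen bond breaks, a carbon-nitrogen single bond becomes a double bond and a carbon-oxygen double bond becomes a single bond; the class of this step holds steps that start from two molecules, taken from a public data set and computed anew, that share one pattern of such changes with it. Membership goes by the changing bonds and by which of them share an atom, not by what else the molecules bear; the largest member has 10 non-hydrogen atoms.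

Which atom of the carbonyl group takes what? C4 takes C7 from C1: C4-C7 forms and C7-C1 breaks. O9 takes H2 from N2: O9-H2 forms and H2-N2 breaks.

What becomes of the two bonds that stay between reacting atoms? C1-N2 rises to a double bond, and C4-O9 drops to a single bond.

Which groups are new in the products? O9 is now the oxygen of a hydroxyl group in an amino alcohol, and C1 and N2 make up a further imine group beside the one already there.

Which atoms take part at the saddle point? There C4, O9, H2, N2, C1 and C7 form a ring of six atoms.

On geometries from B3LYP-D3(BJ)/def2-SVP throughout: electronic energies in the gas phase, with barriers from the separated molecules. From B3LYP-D3(BJ)/def2-SVP to ωB97M-V/def2-TZVP this step's barrier goes from 51.4 kcal/mol to 67.0 kcal/mol: by +15.6 kcal/mol. Among the 98 steps of its class computed alike the median move is +10.1 kcal/mol; between +8.2 kcal/mol and +12.1 kcal/mol lie eight of ten: this step lies over the upper end of that span. What carries over to a next step computed alike is the barrier at B3LYP-D3(BJ)/def2-SVP plus the class's median, with an allowance of 2.0 kcal/mol, as an estimate of the barrier at ωB97M-V/def2-TZVP: the sum lay that near in eight of ten or more of the steps counted. Left as it stands, this step's 51.4 kcal/mol at B3LYP-D3(BJ)/def2-SVP lies 15.6 kcal/mol from its barrier at ωB97M-V/def2-TZVP; adding the median gives 61.5 kcal/mol and leaves 5.5 kcal/mol: outside the allowance. This step belongs to the 98 steps counted.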